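`C[C@H:4]1[O:2][CH2:5][C@H:7]2[CH2:1][C@H:9]21`

Take the drawing atom by atom, and you will see what this case is about. C4 carries a methyl group and is bonded to O2 and to C9. C5 is a methylene group between O2 and C7, and C1 is a methylene group joined to both C7 and C9. So you have a five-membered ring of C4, O2, C5, C7 and C9, and a three-membered ring of C7, C1 and C9, and the two rings share C7 and C9. The reaction as drawn is `C[C@H:4]1[O:2][CH2:5][C@H:7]2[CH2:1][C@H:9]21>>C[CH:4]=[O:2].[CH2:5]=[CH:7][CH:9]=[CH2:1]`. Read it from left to right and you can name the changes. Three bonds break: C7-C1, C4-C9 and O2-C5. Three others, C1-C9, C4-O2 and C5-C7, each rise to a double bond.

What would you expect from these structures alone? The forecaster judged C7-C1 to be a weak bond of the three-membered ring. It mistakenly thought O2-C5 an ordinary bond with nothing beside it to help it loosen, though C5 is attached to the three-membered ring, which can help such a bond break. In the forecaster's view, C7-C1 should then stretch first, and O2-C5 should let go only once that ring had opened. C4-C9 should finish breaking in that second stage as well. The forecaster pictured a path in two stages, ring opening and then fragmentation. The forecaster argued that ring opening would pay for part of the climb. It expected a barrier in the range of thermal openings of three-membered rings. The new double bonds would be only partly formed at the top, and the transition state should be central.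

Now let us walk the path. What follows is electronic energy at B3LYP-D3(BJ)/def2-SVP in the gas phase wherever nothing else is named, with each barrier counted from the minimum at the reactant end of the path. Bond orders are Wiberg bond orders in the IAO basis. Keep your eye on C7-C1, C4-C9 and O2-C5 from the start: 4% into the stretch of the path in which the bonds change, the electronic energy at B3LYP-D3(BJ)/def2-SVP in the gas phase stands at 27.9 kcal/mol above the minimum at the reactant end of the path; C7-C1 is 1.61 Å long (bond order 0.93), C4-C9 is 1.54 Å long (0.97), O2-C5 is 1.75 Å long (0.85).

Where does the transition state lie? The transition state comes at 60% of the stretch of the path in which the bonds change. The blind forecast that the transition state would be central holds: the three breaking bonds have made 56% of their change in bond order at the transition state, on average: by that measure (under 40% early, over 60% late) it is central; where it lies on the way, in per cent of the stretch, is another measure.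

How high is the saddle? It comes out as a 91.7 kcal/mol barrier in electronic energy above the minimum at the reactant end of the path at ωB97M-V/def2-TZVP//B3LYP-D3(BJ)/def2-SVP in the gas phase. The path itself carries an 82.9 kcal/mol barrier in electronic energy above the minimum at the reactant end of the path at B3LYP-D3(BJ)/def2-SVP in the gas phase. The blind forecast of 52.0 kcal/mol for the barrier in electronic energy above the minimum at the reactant end of the path at B3LYP-D3(BJ)/def2-SVP in the gas phase lies 30.9 kcal/mol under the calculated value.

Which of the breaking bonds moves when? Along the path O2-C5 changes before C4-C9. O2-C5 is half changed at 45% of the stretch of the path in which the bonds change; C7-C1 is half changed at 53% of that stretch; C4-C9 is half changed at 69% of that stretch. Turning to C7-C1 and O2-C5, the blind forecast that C7-C1 would change before O2-C5 along the path has the numbers leaning against it: they put O2-C5 ahead, though not by enough on every measure for a firm call.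

And the shape of the path? The forecast that the path would run in two stages does not hold: the path runs in one stage.

Return now to C4-C9 and its two partners: 97% into the stretch of the path in which the bonds change, the electronic energy at B3LYP-D3(BJ)/def2-SVP in the gas phase stands at 51.6 kcal/mol above the minimum at the reactant end of the path; C7-C1 is 2.32 Å long (bond order 0.03), C4-C9 is 2.21 Å long (0.13), O2-C5 is 2.43 Å long (0.03). At 97% of that stretch the path is not yet at its end: the energy there lies 35.7 kcal/mol above the minimum at the product end of the path. The calculation gives a 15.9 kcal/mol reaction energy in electronic energy between the minima at the two ends of the path at B3LYP-D3(BJ)/def2-SVP in the gas phase.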